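Exam question: for the step `C[Se@@:4](=[O:9])[CH2:3][CH:6](C1CC1)C1CC1>>C[Se:4][OH:9].C1CC1[C:6](C1CC1)=[CH2:3]`, which bonds change, and what does the calculation give for its barrier? In the reactant `C[Se@@:4](=[O:9])[CH2:3][CH:6](C1CC1)C1CC1`, the selenium atom Se4 carries a methyl group, the oxygen O9 through a double bond, and the methylene carbon C3, and it is drawn as a stereocentre. Next to C3 stands C6, a carbon that bears two cyclopropyl groups and the hydrogen H6. The step drawn here, read from left to right, is a selenoxide syn elimination. The hydrogen H6 passes from carbon to oxygen: the H6-C6 bond breaks and the H6-O9 bond forms. The C3-Se4 bond breaks as well, Se4-O9 drops to a single bond, and C6-C3 rises to a double bond. The step yields two molecules. One is `C[Se:4][OH:9]`, in which Se4 bears the methyl group and O9, and O9 bears the former H6. The other is `[CH2:3]=[C:6](C1CC1)C1CC1`, whose new double bond joins the terminal methylene C3 to C6, which now bears only its two cyclopropyl groups. Gas phase, electronic energies, barriers from the reactant at its lowest located minimum; the geometries come from B3LYP-D3(BJ)/def2-SVP. -1.2 kcal/mol: by so much this step's barrier moves from B3LYP/def2-SVP, 20.2 kcal/mol, to B3LYP-D3(BJ)/def2-SVP, 19.0 kcal/mol. The moves of 151 steps computed alike in its class have the median +0.8 kcal/mol; eight of ten are found in the span from +0.1 kcal/mol to +1.9 kcal/mol: this step lies under the lower end of that span. The class's median move, +0.8 kcal/mol, is smaller than the allowance, so it is the allowance that counts; for a next step of this class computed alike, add the class's median to its barrier at B3LYP/def2-SVP and allow 1.1 kcal/mol either way for the barrier at B3LYP-D3(BJ)/def2-SVP: it held in eight of ten or more of these steps. Before anything is added, this step's two barriers stand 1.2 kcal/mol apart; the class's median added gives a sum of 21.0 kcal/mol, 2.0 kcal/mol away: outside the allowance; on this step the median added makes the miss larger, not smaller. This step is not among the 151 steps counted. B3LYP-D3(BJ)/def2-SVP puts this step's barrier too low: on the same geometries ωB97M-V/def2-TZVP gives 27.7 kcal/mol.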